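Here is the drawing: `C1C(CCN(C(c2c(cc3n(nc([C:7](=[O:3])[C:2](=[O:5])[N:4]([CH3:6])[CH3:1])c3c2)C)Cl)=O)C1)Cc1ccc(F)cc1`. Start at the fluorine on the outer benzene ring and walk inward. A methylene group links that ring to a carbon of a piperidine ring, and the piperidine nitrogen is an amide nitrogen whose carbonyl sits on the benzene half of an indazole. That benzene half also carries a chlorine. The other half of the indazole has a methyl group on one of its nitrogens, and its carbon carries the chain we care about. The first chain atom is C7, a ketone carbon double-bonded to O3. C7 is bonded to C2, which is double-bonded to O5 and bonded to N4. N4 carries the methyl carbons C1 and C6, and the walk ends there. What happens here is a rotation around the carbon-nitrogen bond of a tertiary amide. The moving part is C2-N4, with the whole indazole side hanging off C2 through C7. OrbMol v2 (a neural network potential) yielded both geometries and energies.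

The drawing leaves some things open. Which methyl sits on the side of O5 at each end? How far does C2-N4 stretch on the way over? Does N4 stay flat at the top? Where do the methyls go there? Does the neighbouring C2-C7 bond take part? How tall is the barrier, and do the two ends differ in energy?

First, the methyls. The side of O5 is held by C1 at the outset and by C6 at the finish. C1 and C6 are alike in the drawing, so any gap between the ends comes from the shape of the rest. The potential mimics ωB97M-V with def2-TZVPD.

Now the three points, starting with the torsions. At the outset the torsion O5-C2-N4-C1 is about -5°, at the top 57°, at the finish about 180°. The torsion angle O5-C2-N4-C6 runs from about -175° at the outset to -67° at the top and to about 5° at the finish.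

Next, the bond itself and its nitrogen. At the top C2-N4 comes to 1.43 Å; it is 1.35 Å at the outset and 1.35 Å at the finish. At the outset the angle sum at N4 is 359°, at the top about 330°, at the finish 360°. At the top C1 and C6 straddle the carbonyl plane and lean toward O5.

Last, the ketone side of the chain. C2-C7 keeps the value 1.53 Å from start to end. The twist about C2-C7 (zero when flat) moves from about 90° through about 90° at the top to about 80°.

On to the energies. Counting starts at the starting minimum, in gas-phase electronic energy. The turn takes a climb of 17.7 kcal/mol to the saddle point. The path began from one starting conformer. End minus start is 0.0 kcal/mol, too little to call one the lower. Only one of the two paths over the top was followed.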